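The bonds to be made and broken can be read off `[CH3:3][OH:1].CCC[C@@H](C)[CH:8]=[O:9]>>[CH2:3]=[O:1].CCC[C@@H](C)[CH2:8][OH:9]`: H3-C8 and H1-O9 form, H3-C3 and O1-H1 break. As drawn, from left to right, this step is an uncatalysed transfer of two hydrogens from an alcohol to a carbonyl group.

Which molecule gives up the two hydrogens? The alcohol `[CH3:3][OH:1]` is methanol. Its carbon, C3, bears O1 and three hydrogens, and H3 is one of the three. Its oxygen, O1, bears H1. The two other hydrogens on C3 are unlabelled and stay where they are.

Which molecule takes them up? The aldehyde `CCC[C@@H](C)[CH:8]=[O:9]` has a carbonyl group of C8 and O9. C8 also bears one hydrogen and is joined to a stereocentre. That stereocentre carries a methyl group, a propyl chain and a hydrogen of its own. None of its bonds stands among those that change, and the reacting atoms number six: C3, O1, H3, H1, C8 and O9.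

Where does each hydrogen end up? H3 goes from carbon to carbon, from C3 to C8. H1 goes from oxygen to oxygen, from O1 to O9. The two molecules exchange hydrogens alone: no carbon-carbon bond forms or breaks, and the carbon skeleton of each molecule stays as drawn.

What becomes of the two carbon-oxygen bonds? Neither of them breaks. C3-O1 rises to a double bond, and C8-O9 drops to a single bond.

What is new at the end? The products are formaldehyde, `C=O`, and a primary alcohol, `CCC[C@@H](C)CO`, whose new methylene group stands next to the stereocentre, drawn alike on both sides.

Geometries from B3LYP-D3(BJ)/def2-SVP; on them electronic energies in the gas phase, barriers from the separated molecules. This step's barrier is 22.2 kcal/mol at B3LYP-D3(BJ)/def2-SVP and 30.8 kcal/mol at ωB97M-V/def2-TZVP: it moves by +8.6 kcal/mol. That move has a median of +9.2 kcal/mol in its class (123 steps computed alike) and runs from +8.6 kcal/mol to +10.0 kcal/mol in eight of ten: this step lies at the lower edge of that span. Add the class's median to a barrier at B3LYP-D3(BJ)/def2-SVP: in eight of ten or more of these steps the sum lay within 0.8 kcal/mol of the barrier at ωB97M-V/def2-TZVP; on a next step of the class allow for as much. For this step the sum is 31.4 kcal/mol and the barrier at ωB97M-V/def2-TZVP 30.8 kcal/mol: 0.6 kcal/mol apart, within the allowance; taken as it is, the barrier at B3LYP-D3(BJ)/def2-SVP misses that at ωB97M-V/def2-TZVP by 8.6 kcal/mol; this step is itself among the 123 steps counted.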